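Which bonds have to be made and broken in `C[Se@@:8](=[O:9])[CH2:1][CH:5](c1ccco1)c1ccco1>>C[Se:8][OH:9].c1coc([C:5](c2ccco2)=[CH2:1])c1`: is it H5-O9 that forms, with H5-C5 and C1-Se8 that break, and what does that step cost?

The step drawn here, read from left to right, is a selenoxide syn elimination.

Your three bonds are the right ones to start from, so let us read them off the structures. The left side is a single molecule. Its selenium atom, Se8, is drawn with a defined configuration and carries three groups: a methyl group, the oxygen O9 on a double bond, and the methylene carbon C1. C1 is bonded to C5, a carbon that bears H5 and two furan rings, each attached through the ring carbon next to the ring oxygen. Read along the chain from O9 through Se8, C1 and C5, and H5 stands at its end.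

Now the changes. H5 changes partners: H5-C5 breaks and H5-O9 forms. C1-Se8 breaks as well, and this parts the single molecule into two. C5-C1 rises to a double bond.

The right side holds those two molecules. In one, selenium bears the methyl group and O9, now joined to it by a single bond, and O9 bears the former H5. In the other, C5 bears its two furan rings and a double bond to C1, which is now a methylene end.

The two barriers are taken from the reactant at its lowest located minimum; one level serves throughout, B3LYP-D3(BJ)/def2-SVP, for geometries and harmonic frequencies too; free energies are for an ideal gas at 1 atm, 298.15 K; in this class one molecule passes through the saddle point. The Gibbs free energy of activation is the electronic barrier plus the changes in zero-point energy and thermal enthalpy, plus the entropy term, which is minus the temperature times the change in entropy. In free energy the barrier of this step reads 9.3 kcal/mol, in electronic energy 12.1 kcal/mol: they differ by the correction, -2.8 kcal/mol. Counted over 158 of the class's steps, the correction has a median of -3.6 kcal/mol; the middle four fifths reach from -4.4 kcal/mol to -2.9 kcal/mol; the step told here lies over that range. With only the electronic barrier of a further step in hand: take off 3.6 kcal/mol, keep 0.8 kcal/mol as margin; at least four of five counted steps lay inside. Here: 12.1 kcal/mol less 3.6 kcal/mol leaves 8.5 kcal/mol, against 9.3 kcal/mol computed: 0.8 kcal/mol apart, inside the margin; the margin is the longer of that range's two sides from the median, so a step beyond the end nearer the median can still lie inside it. B3LYP-D3(BJ)/def2-SVP puts this step's electronic barrier too low: on the same geometries ωB97M-V/def2-TZVP gives 19.6 kcal/mol.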